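A: Two bonds have to break in `COC(=O)C[C:10]1=[C:5](C#N)[C:8](=[O:6])[C:4](=[O:1])[O:3]1>>COC(=O)C[C:10]([C:5](C#N)=[C:8]=[O:6])=[O:3].[C-:4]#[O+:1]`: O3-C4 and C4-C8. Both end at C4, which carries O1, so C4 leaves the five-membered ring with O1 as carbon monoxide.

B: What is left behind once C4 has gone?

A: An open chain. The four other ring atoms stay joined: O3 on C10, C10 on C5, C5 on C8. O3-C10 rises to a double bond, C5-C10 drops to a single bond, and C8-C5 rises to a double bond; in the departing carbon monoxide, O1-C4 rises to a triple bond. C8 keeps O6, C5 keeps the cyano group, and C10 keeps the methylene arm with the ester group. The step drawn here, read from left to right, is a loss of carbon monoxide from a furan-2,3-dione to an alpha-oxoketene.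

B: Where do the structures of the calculation come from?

A: The saddle point and the minima on both sides were optimised at B3LYP-D3(BJ)/def2-SVP. Every other level is a single point on those geometries.

B: How high is the saddle point, and how far does that number differ from level to level?

A: Unless something else is named, barriers are counted from the reactant at its lowest located minimum and given in electronic energy, in the gas phase, at B3LYP-D3(BJ)/def2-SVP. The step faces a 26.6 kcal/mol barrier in electronic energy above the reactant at its lowest located minimum at B3LYP-D3(BJ)/def2-SVP in the gas phase.

B: And the single points?

A: The first carries a 30.7 kcal/mol barrier in electronic energy above the reactant at its lowest located minimum at PBE0-D3(BJ)/def2-TZVP//B3LYP-D3(BJ)/def2-SVP in the gas phase. The second carries a 24.9 kcal/mol barrier in electronic energy above the reactant at its lowest located minimum at ωB97M-V/def2-TZVP//B3LYP-D3(BJ)/def2-SVP in the gas phase. The third carries a 27.7 kcal/mol barrier in electronic energy above the reactant at its lowest located minimum at ωB97X-D/def2-TZVP//B3LYP-D3(BJ)/def2-SVP in the gas phase.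

B: Now the reaction energies, for the same four levels.

A: The optimised minima carry a reaction energy that comes to 22.0 kcal/mol in electronic energy between the separate, relaxed molecules of the two sides at B3LYP-D3(BJ)/def2-SVP in the gas phase. The first single point has a reaction energy that comes to 24.7 kcal/mol in electronic energy between the separate, relaxed molecules of the two sides at PBE0-D3(BJ)/def2-TZVP//B3LYP-D3(BJ)/def2-SVP in the gas phase. The second has a reaction energy that comes to 13.5 kcal/mol in electronic energy between the separate, relaxed molecules of the two sides at ωB97M-V/def2-TZVP//B3LYP-D3(BJ)/def2-SVP in the gas phase. The third has a reaction energy that comes to 16.2 kcal/mol in electronic energy between the separate, relaxed molecules of the two sides at ωB97X-D/def2-TZVP//B3LYP-D3(BJ)/def2-SVP in the gas phase.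

B: Set each single point against the level of the geometry. What is the shift in the barrier?

A: Set against B3LYP-D3(BJ)/def2-SVP, PBE0-D3(BJ)/def2-TZVP//B3LYP-D3(BJ)/def2-SVP raises the barrier, counted from the reactant at its lowest located minimum, by 4.1 kcal/mol; both barriers are in electronic energy in the gas phase. Set against B3LYP-D3(BJ)/def2-SVP, ωB97M-V/def2-TZVP//B3LYP-D3(BJ)/def2-SVP lowers the barrier, counted from the reactant at its lowest located minimum, by 1.7 kcal/mol; both barriers are in electronic energy in the gas phase.

B: And the third?

A: Set against B3LYP-D3(BJ)/def2-SVP, ωB97X-D/def2-TZVP//B3LYP-D3(BJ)/def2-SVP raises the barrier, counted from the reactant at its lowest located minimum, by 1.1 kcal/mol; both barriers are in electronic energy in the gas phase.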